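What is the barrier of the step `CC(=O)[C:3]#[N+:2][S-:8].C1CC[C:4](=[O:5])C1>>CC(=O)[C:3]1=[N:2][S:8][O:5][C:4]12CCCC2`, when one saddle point can be quoted as several correct numbers?

Two bonds have to be made and no pair of atoms comes apart. C3-C4 forms between the carbon bearing the acetyl group and the carbonyl carbon of the ring ketone. S8-O5 forms between the terminal sulfur and the carbonyl oxygen. C3-N2 is drawn triple on the left and double on the right, and C4-O5 drops to a single bond. The formal charges on N2 and S8 are gone in the product. That product holds a new five-membered ring, which shares one carbon with the original five-membered ring of the ketone.

The step drawn here, read from left to right, is a 1,3-dipolar cycloaddition of a nitrile sulfide to a carbonyl group. This way round is computed here as a rival to the other one; whether partners of these two kinds take it in an experiment is not said here.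

How high does the saddle point lie above the separated molecules, and how does that height move when the kind of energy, the level and the medium are changed?

To fix the terms, the level is ωB97M-V/def2-TZVP//B3LYP-D3(BJ)/def2-SVP in the gas phase and the energies are given in electronic energy, unless something else is named; a barrier is counted from the separated molecules. The calculation arrives at a barrier of 21.7 kcal/mol in electronic energy above the separated molecules at ωB97M-V/def2-TZVP//B3LYP-D3(BJ)/def2-SVP in the gas phase.

The kind of energy is the first thing to vary. Zero-point energy comes next, and with it the saddle point has a barrier of 23.0 kcal/mol in electronic energy with zero-point energy above the separated molecules at ωB97M-V/def2-TZVP//B3LYP-D3(BJ)/def2-SVP in the gas phase. The step to enthalpy gives a barrier of 22.3 kcal/mol in enthalpy above the separated molecules at ωB97M-V/def2-TZVP//B3LYP-D3(BJ)/def2-SVP in the gas phase.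

The free energy of activation is the difference in Gibbs free energy between the saddle point and the separated reactants, at a given temperature and standard state.

The computed value starts from a barrier of 36.3 kcal/mol in free energy (harmonic, 1 atm) above the separated molecules at ωB97M-V/def2-TZVP//B3LYP-D3(BJ)/def2-SVP in the gas phase. A change in the treatment of the low modes gives a barrier of 36.6 kcal/mol in free energy (low modes after Grimme, 1 atm) above the separated molecules at ωB97M-V/def2-TZVP//B3LYP-D3(BJ)/def2-SVP in the gas phase. A change of standard state gives a barrier of 34.4 kcal/mol in free energy (harmonic, 1 M) above the separated molecules at ωB97M-V/def2-TZVP//B3LYP-D3(BJ)/def2-SVP in the gas phase. Both changes at once give a barrier of 34.7 kcal/mol in free energy (low modes after Grimme, 1 M) above the separated molecules at ωB97M-V/def2-TZVP//B3LYP-D3(BJ)/def2-SVP in the gas phase.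

The same structures can also carry other levels. On the geometries optimised at B3LYP-D3(BJ)/def2-SVP, the saddle point's and those of the minima on both sides, the barrier in electronic energy above the separated molecules in the gas phase comes to 16.8 kcal/mol at B3LYP-D3(BJ)/def2-SVP, 21.3 kcal/mol at M06-2X/6-31G(d), 24.6 kcal/mol at ωB97X-D/def2-TZVP and 21.7 kcal/mol at ωB97M-V/def2-TZVP. Taken singly, set against B3LYP-D3(BJ)/def2-SVP, M06-2X/6-31G(d)//B3LYP-D3(BJ)/def2-SVP raises the barrier, counted from the separated molecules, by 4.5 kcal/mol, both in electronic energy in the gas phase. In the same comparison, set against B3LYP-D3(BJ)/def2-SVP, ωB97X-D/def2-TZVP//B3LYP-D3(BJ)/def2-SVP raises the barrier, counted from the separated molecules, by 7.8 kcal/mol, both in electronic energy in the gas phase.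

The last variable is the medium, with two solvents and two continuum models for each. For the first solvent, going from the gas phase to a conductor-like polarizable continuum model of toluene at B3LYP-D3(BJ)/def2-SVP, in electronic energy, raises the barrier, counted from the separated molecules, by 1.9 kcal/mol. With the second model, going from the gas phase to the SMD (solvation model based on density) continuum model of toluene at B3LYP-D3(BJ)/def2-SVP, in electronic energy, raises the barrier, counted from the separated molecules, by 3.7 kcal/mol. For the other solvent, going from the gas phase to a conductor-like polarizable continuum model of acetonitrile at B3LYP-D3(BJ)/def2-SVP, in electronic energy, raises the barrier, counted from the separated molecules, by 3.5 kcal/mol. With its second model, going from the gas phase to the SMD (solvation model based on density) continuum model of acetonitrile at B3LYP-D3(BJ)/def2-SVP, in electronic energy, raises the barrier, counted from the separated molecules, by 4.8 kcal/mol.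

Where the step leads remains to be said. The path shows a reaction energy in electronic energy between the minima at the two ends of the path at B3LYP-D3(BJ)/def2-SVP in the gas phase that comes to -6.5 kcal/mol. The calculation also has a reaction energy in electronic energy between the minima at the two ends of the path at ωB97M-V/def2-TZVP//B3LYP-D3(BJ)/def2-SVP in the gas phase that comes to -20.5 kcal/mol.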